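I start from the two bonds that have to break in `CS[C:3]1=[CH:9][C@H:6]2[C:5](Cl)=[CH:8][C@@H:4]1[C:10](=O)[O:11]2>>O=[C:10]=[O:11].CS[c:3]1[cH:4][cH:8][c:5](Cl)[cH:6][cH:9]1`: C4-C10 and C6-O11. I read the reactant atom by atom. C4 carries C10, and C6 carries O11. C10 and O11 are bonded to each other, and C10 also holds a carbonyl oxygen. That unit leaves as `O=C=O`. The remaining carbons end up in the ring of `CS[c:3]1[cH:4][cH:8][c:5](Cl)[cH:6][cH:9]1`, with chlorine on C5 and the methylthio group on C3.

Now the second reactant: `O=[C:10]1[O:11][C@H:6]2[CH:9]=[C:3](c3cccs3)[C@@H:4]1[CH:8]=[C:5]2Cl`. One thing is changed. The methylthio group on C3 has become a 2-thienyl group. C3 loses no bond as drawn, but it is bonded to C4, and C4 loses C4-C10. The change therefore sits next to a reacting atom. On the other side, C9 stands between C3 and C6.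

I have three questions. What does this swap do to the barrier? How do C4-C10 and C6-O11 stand at each transition state? Where does each reaction end?

I need energies now, and I fix their basis: what follows is electronic energy at ωB97M-V/def2-TZVP on geometries from B3LYP-D3(BJ)/def2-SVP in the gas phase wherever nothing else is named, with each barrier counted from the reactant at its lowest located minimum. For the barrier, from the methylthio member to the 2-thienyl member the barrier in electronic energy above the reactant at its lowest located minimum at ωB97M-V/def2-TZVP//B3LYP-D3(BJ)/def2-SVP in the gas phase goes up by 2.0 kcal/mol, from 18.2 kcal/mol to 20.2 kcal/mol.

Next come the transition states, and I need a measure for them: charges are IAO charges and bond orders are Wiberg bond orders in the IAO basis, at B3LYP-D3(BJ)/def2-SVP. Where on the path do they stand? The transition state is early in both members.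

The group stands on C3, and C3 is bonded to C4. The bond to ask about next is C4-C10. How does it stand against C6-O11 in the methylthio member? At the transition state of the methylthio member, C4-C10 is less advanced than C6-O11. And in the 2-thienyl member? C6-O11 is further along than C4-C10 at the transition state of the 2-thienyl member.

I now set the two transition states side by side, bond by bond and charge by charge. The two members are about the same in the share of its change in bond order that C4-C10 has made, the share of its change in bond order that C6-O11 has made, the charge on C4, the charge on C6, the charge on O11 and the charge on C10, all at the transition state.

I turn to the end of the path. Both reactions give carbon dioxide and a substituted ring. What does each step release? The reaction energy in electronic energy between the separate, relaxed molecules of the two sides at ωB97M-V/def2-TZVP//B3LYP-D3(BJ)/def2-SVP in the gas phase for the methylthio member, -44.3 kcal/mol, and that for the 2-thienyl member, -44.0 kcal/mol, are about the same.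

I take one more reading of the two barriers. The barrier in electronic energy above the reactant at its lowest located minimum at B3LYP-D3(BJ)/def2-SVP in the gas phase for the 2-thienyl member, 15.2 kcal/mol, is higher than that for the methylthio member, 13.1 kcal/mol.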